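What exactly happens, bond by bond, in this step: `Fc1cc(F)cc(C[C:2]#[CH:1])c1.Cl[B:6](Cl)[Cl:4]>>Fc1cc(F)cc(C/[C:2](=[CH:1]/[B:6](Cl)Cl)[Cl:4])c1`?

Let us begin with the frontier orbitals, and for those the two molecules need their names: partner A is `[CH:1]#[C:2]Cc1cc(F)cc(F)c1`, which bears C1 and C2, and partner B is `Cl[B:6](Cl)[Cl:4]`, which bears Cl4 and B6. The filled levels to set side by side are the HOMO of partner A at -7.0 eV at B3LYP-D3(BJ)/def2-SVP and the HOMO of partner B at -8.6 eV at B3LYP-D3(BJ)/def2-SVP. The empty levels to set beside them are the LUMO of partner A at -0.7 eV at B3LYP-D3(BJ)/def2-SVP and the LUMO of partner B at -1.5 eV at B3LYP-D3(BJ)/def2-SVP. Pairing each filled level with the empty level of the other molecule, the gap from the HOMO of partner A to the LUMO of partner B at B3LYP-D3(BJ)/def2-SVP, 5.5 eV, is smaller than the gap from the HOMO of partner B to the LUMO of partner A at B3LYP-D3(BJ)/def2-SVP, 7.8 eV.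

Now read the drawing. As drawn, from left to right, this step is a haloboration of an alkyne, boron and the halogen adding to one side over four centres. In the alkyne, C1 is the end carbon and carries one hydrogen, while C2 carries the methylene group that links it to the ring with its two fluorine atoms. Boron, B6, holds three chlorine atoms. Two bonds form, C1-B6 and C2-Cl4, and one breaks, B6-Cl4. The triple bond C1-C2 becomes a double bond in the product. The ring, its fluorine atoms and the two chlorine atoms that stay on boron keep all their bonds.

That leaves several open questions. How long are the three reacting bonds at the saddle point? Do the two new bonds grow at the same pace? Does charge pass between the partners, and in which direction? How high is the climb, and where does it end?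

The optimised saddle point has 1.66 Å for C1-B6 and 2.47 Å for C2-Cl4 and 1.95 Å for B6-Cl4 at the transition state. Against these stand C1-B6 at 1.54 Å and C2-Cl4 at 1.74 Å at the product end of the path, and B6-Cl4 at 1.75 Å at the reactant end of the path.

How far has each bond come? For this question, the charges are IAO charges and the bond orders are of Wiberg's kind, in the IAO basis, at B3LYP-D3(BJ)/def2-SVP. The bond order of C1-B6 at the transition state, 0.73, is larger than that of C2-Cl4, 0.24. The alkyne carbons show C1-C2 with a bond order of 2.11 at the transition state. C1-B6 has made 68% of its change in bond order. C2-Cl4 has made 22% of its change in bond order. B6-Cl4 has made 35% of its change in bond order. At the transition state, C1-B6 is further along than C2-Cl4. On average the three forming and breaking bonds stand at 42% of their change in bond order at the transition state. The transition state is central, and the structure carries a synchronicity of 0.69 at the transition state.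

Which partner gives electrons on the way to this point? Partner A has given up 0.37 e of charge at the transition state, and partner B has taken up 0.37 e of charge at the transition state. The carbon receiving the chlorine shows a charge of -0.02 e on C2 at the reactant end of the path and a charge of 0.22 e on C2 at the transition state. The migrating chlorine shows a charge of -0.04 e on Cl4 at the reactant end of the path and a charge of -0.18 e on Cl4 at the transition state.

Now we can turn to the energy: unless the sentence names something else, read every energy as electronic energy at ωB97M-V/def2-TZVP on geometries from B3LYP-D3(BJ)/def2-SVP in the gas phase and every barrier as measured from the separated molecules. For the climb, the calculation gives a barrier of 13.1 kcal/mol at ωB97M-V/def2-TZVP//B3LYP-D3(BJ)/def2-SVP in the gas phase, in electronic energy, above the separated molecules. The step as a whole comes out with a reaction energy of -19.8 kcal/mol at ωB97M-V/def2-TZVP//B3LYP-D3(BJ)/def2-SVP in the gas phase, in electronic energy, between the separate, relaxed molecules of the two sides.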